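`N[O:4][C:8](=[O:9])/[CH:3]=[CH:2]\N`

Study notes, one step. C2 bears an amino group and one hydrogen, its neighbour C3 bears one hydrogen, and C8 bears the carbonyl oxygen O9 and the oxygen O4, which carries an amino group of its own: that is what stands at the reacting atoms in `N[O:4][C:8](=[O:9])/[CH:3]=[CH:2]\N>>N[O:4][CH:2](N)[CH:3]=[C:8]=[O:9]`. In this step a carbon-oxygen bond forms, a carbon-oxygen bond breaks, a carbon-carbon single bond becomes a double bond and a carbon-carbon double bond becomes a single bond; the steps of its class, steps that start from one molecule, taken from two public data sets and computed anew, all share this pattern of bonds between the same elements. The class takes in which changing bonds share an atom and leaves out all else in a structure; in size the members go up to 10 non-hydrogen atoms.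

The reactant is an open chain: an enamine at the C2 end and an acylated hydroxylamine at the C8 end, with the amino group on C2 and the carbon C8 drawn cis across the double bond between C2 and C3. Reactant and product are isomers, with one molecule on each side and no formal charge on either. C8-O4 breaks. C2-O4 forms, at the carbon that carries the amino group. C3-C2 drops to a single bond. C8-C3 rises to a double bond. What is new in the product is a ketene unit made up of C3, C8 and O9, in which C8 has only C3 and O9 as neighbours, and a C2 that holds an amino group and an aminooxy group on the same carbon, beside its hydrogen. At the saddle point C2, C3, C8 and O4 form a four-membered ring, and O9, the fifth labelled atom, lies outside it.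

The two barriers are taken from the minimum at the reactant end of the path; one level serves throughout, B3LYP-D3(BJ)/def2-SVP, for geometries and harmonic frequencies too; free energies are for an ideal gas at 1 atm, 298.15 K; in this class one molecule passes through the saddle point. A Gibbs free energy of activation adds to the electronic barrier the changes in zero-point energy, thermal enthalpy and, times minus the temperature, entropy. In electronic energy the barrier is 51.4 kcal/mol, in free energy 50.6 kcal/mol: this step's correction comes to -0.8 kcal/mol. Over 284 counted steps of the class: a median correction of -2.2 kcal/mol, -3.3 kcal/mol to -0.7 kcal/mol for four in five; this step's correction lies inside that range. On a further step of the class take 2.2 kcal/mol off the electronic barrier and keep a margin of 1.5 kcal/mol: that held in at least four of five counted steps. On this step the rule predicts 49.2 kcal/mol, the calculation finds 50.6 kcal/mol, 1.4 kcal/mol away, inside the margin.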